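How high is the barrier of this step, and what do its bonds look like at the transition state? The reaction as drawn is `c1ccc(CN(C)c2cc(cc(Br)[c:2]2[O-:6])Br)cc1.[CH2:8](C=C)[Br:5]>>Brc1cc([c:2]([O:6][CH2:8]C=C)c(Br)c1)N(C)Cc1ccccc1.[Br-:5]`. What happens here is an SN2 attack on an alkyl halide by an aryloxide.

Begin with what the structures show. In the substrate, O6 bears the negative charge and sits on C2 of a ring. The neighbours of C2 are a ring carbon bearing bromine and a ring carbon bearing a nitrogen, and that nitrogen carries a methyl group and a benzyl group. In the allyl bromide, C8 is a methylene carbon with Br5 on it and a vinyl group next to it. The O6-C8 bond forms and the C8-Br5 bond breaks, so C8 is the one atom that both changes share.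

How do O6 and Br5 stand around C8 in the transition structure? The computation finds O6-C8-Br5 at 165° at the saddle point. How stretched is the old bond there, and how close is the new one? The two yardsticks are C8-Br5 at 1.98 Å in the path's first minimum and O6-C8 at 1.46 Å at the product end. Against these stand O6-C8 at 2.09 Å and C8-Br5 at 2.48 Å at the saddle point.

How much bond do those distances carry? Here, Wiberg bond orders and charges stem from GFN2-xTB. The new bond shows an O6-C8 bond order of 0.25 at the saddle, the old one a C8-Br5 bond order of 0.47. And what of C2-O6, the link between ring and oxygen? It carries a C2-O6 bond order of 1.34. Which partner gives electrons to the other? The substrate has given up charge at the transition state, and the allyl bromide has taken up charge at the saddle point.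

What remains to be known is the height. OrbMol v2 (a neural network potential) supplied the energies and structures. For the energy, gas-phase electronic energy is meant, counted from the partners' complex, unless said otherwise. The calculation gives this step a 12.6 kcal/mol barrier. The path started from one initial conformer. The potential mimics ωB97M-V in def2-TZVPD.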